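Straight off the drawing, `[O:7]=[CH2:2].C[CH:3](O)[NH2:1]>>[OH:7][CH3:2].[H]/[N:1]=[C:3](/C)O`, the reacting carbon C2 of formaldehyde is a methylene end double-bonded to O7, and C3 of the second molecule bears a methyl group, a hydroxyl group, H3 and N1, with H1 and a second hydrogen on N1. In this step a carbon-hydrogen bond forms, a hydrogen-oxygen bond forms, a carbon-hydrogen bond breaks, a hydrogen-nitrogen bond breaks, a carbon-nitrogen single bond becomes a double bond and a carbon-oxygen double bond becomes a single bond; the steps of its class, steps that start from two molecules, taken from a public data set and computed anew, all share this pattern of bonds between the same elements. The class takes in which changing bonds share an atom and leaves out all else in a structure; in size the members go up to 9 non-hydrogen atoms. Two hydrogens change partners here. H3 goes from C3 to C2: the C3-H3 bond breaks and the C2-H3 bond forms. H1 goes from N1 to O7: the N1-H1 bond breaks and the O7-H1 bond forms. In the same step C3-N1 rises to a double bond and C2-O7 drops to a single bond. At the saddle point the reacting atoms form a ring of six atoms: C2, H3, C3, N1, H1 and O7. New on the product side: O7 now bears the former H1 in methanol, `[CH3:2][OH:7]`, whose C2 has three hydrogens, and in `[H]/[N:1]=[C:3](/C)O` C3 is double-bonded to N1, which bears one hydrogen. The geometries come from B3LYP-D3(BJ)/def2-SVP; the barriers, electronic energies in the gas phase, count from the separated molecules. From B3LYP-D3(BJ)/def2-SVP to ωB97M-V/def2-TZVP this step's barrier goes from 20.0 kcal/mol to 29.9 kcal/mol: by +9.9 kcal/mol. Of its class 47 steps are computed alike: for them that move has a median of +9.7 kcal/mol, and eight of ten lie between +8.6 kcal/mol and +10.5 kcal/mol: this step lies inside that span. A next step of this class computed alike: its barrier at B3LYP-D3(BJ)/def2-SVP plus the class's median, give or take 1.1 kcal/mol, is what to expect at ωB97M-V/def2-TZVP: it held in eight of ten or more of these steps. Taken as it is, this step's barrier at B3LYP-D3(BJ)/def2-SVP misses the one at ωB97M-V/def2-TZVP by 9.9 kcal/mol; once the median is added the distance is 0.2 kcal/mol (the sum: 29.7 kcal/mol): within the allowance. This step is one of the 47 steps counted.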